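Start with what sits on the reacting atoms of `COC(=O)[CH2:8][C:1](C)(C)[N+:2](C)(C)[O-:9]`. C1 carries two methyl groups and is bonded to both N2 and C8. N2 carries two methyl groups of its own and O9, with a formal positive charge on N2 and a formal negative charge on O9. C8 has two hydrogens, H8 among them, and the methyl ester group. The drawing ends with two molecules, `COC(=O)[CH:8]=[C:1](C)C` and `C[N:2](C)[OH:9]`. As drawn, from left to right, this step is a Cope elimination. The carbon that gives up the hydrogen and the oxygen that takes it belong to one molecule, with C1 and N2 between them. H8 passes from C8 to O9: H8-C8 breaks and H8-O9 forms. C1-N2 breaks. N2 departs with O9 and its two methyl groups, and neither formal charge remains in that product. C8-C1 rises to a double bond, with the ester group on C8 and two methyl groups on C1. The zero of every barrier is the reactant at its lowest located minimum; the barriers told here are electronic energies, all at B3LYP-D3(BJ)/def2-SVP; no structure was relaxed in a solvent model: each such model acts on the gas-phase geometries as they are. For this step the calculation gives a barrier of 13.6 kcal/mol in a conductor-like polarizable continuum model of acetonitrile and of 12.4 kcal/mol in the SMD (solvation model based on density) continuum model of acetonitrile: a change of -1.2 kcal/mol. Among the steps counted for the class, 77 in all, the same change of model shifts the barrier by -1.2 kcal/mol in the median, and by -1.6 kcal/mol to -0.8 kcal/mol in eight of ten; this step, itself not counted, lies within that span. Where a further step of this class comes in, the barrier in the conductor-like model of acetonitrile less 1.2 kcal/mol serves as the estimate of the one in the SMD model of acetonitrile, the margin being 0.4 kcal/mol (so far does the span reach from its median); the margin speaks of the shift alone and leaves open whether either model is right. Put to this step, the rule gives 13.6 kcal/mol less 1.2 kcal/mol, or 12.4 kcal/mol: to the tenth the barrier computed in the SMD model of acetonitrile; without the 1.2 kcal/mol of the rule the gap is 1.2 kcal/mol.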